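How high is the barrier of the step `Clc1ccc([CH:2]=[N+:5]=[N-:1])cc1.c1coc([C:3]#[CH:6])n1>>Clc1ccc([C@@H:2]2[N:5]=[N:1][CH:6]=[C:3]2c2ncco2)cc1`, and what does that number rest on? In the diazo compound, C2 bears a hydrogen and the chlorophenyl ring and is double-bonded to N5, and N5 is double-bonded to the terminal nitrogen N1. In the alkyne, C3 carries the oxazole ring and C6 carries the terminal hydrogen. The step drawn here, read from left to right, is a 1,3-dipolar cycloaddition of a diazo compound to an alkyne. The new bonds are C2-C3 and N1-C6, and C2-N5 drops to a single bond while C3-C6 drops from a triple to a double bond. The product holds a ring of five atoms. In it C2 is tetrahedral and still carries the chlorophenyl group and its hydrogen.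

The forecaster reasoned that the chlorophenyl group would draw charge away from C2 and make the dipole less reactive. The oxazole ring should pull density from the alkyne and lower its empty pi level. The forecaster expected the orientation that joins C2 to the substituted carbon C3 to cost extra. The forecaster assumed a typical barrier for this pairing and added a penalty for the orientation. The forecaster thought that the product ring would gain no extra stabilisation. The energy release was expected to come from exchanging two pi bonds for two sigma bonds and from conjugation of the new carbon-carbon double bond with the oxazole ring. The stabilised diazo compound should also keep the release short of the maximum.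

Energies are given in electronic energy at ωB97M-V/def2-TZVP//B3LYP-D3(BJ)/def2-SVP in the gas phase and a barrier is counted from the separated molecules, unless something else is named. The calculation arrives at a barrier of 10.8 kcal/mol at ωB97M-V/def2-TZVP//B3LYP-D3(BJ)/def2-SVP in the gas phase, in electronic energy, above the separated molecules. On the height of the climb, the blind forecast of 15.0 kcal/mol for the barrier in electronic energy above the separated molecules at ωB97M-V/def2-TZVP//B3LYP-D3(BJ)/def2-SVP in the gas phase came out 4.2 kcal/mol too high.

The same saddle point carries other numbers once the method changes. Level after level on the same structures (the saddle point and the minima on both sides, from B3LYP-D3(BJ)/def2-SVP), the barrier in electronic energy above the separated molecules in the gas phase reads 7.3 kcal/mol at B3LYP-D3(BJ)/def2-SVP, 5.8 kcal/mol at B3LYP-D3(BJ)/6-31G(d), 9.2 kcal/mol at M06-2X/6-31G(d), 13.5 kcal/mol at ωB97X-D/def2-TZVP and 10.8 kcal/mol at ωB97M-V/def2-TZVP. Staying with the same functional, set against B3LYP-D3(BJ)/def2-SVP, B3LYP-D3(BJ)/6-31G(d)//B3LYP-D3(BJ)/def2-SVP lowers the barrier, counted from the separated molecules, by 1.5 kcal/mol; both barriers are in electronic energy in the gas phase. A change of functional comes next: set against B3LYP-D3(BJ)/def2-SVP, M06-2X/6-31G(d)//B3LYP-D3(BJ)/def2-SVP raises the barrier, counted from the separated molecules, by 1.9 kcal/mol; both barriers are in electronic energy in the gas phase. Then comes a further functional: set against B3LYP-D3(BJ)/def2-SVP, ωB97X-D/def2-TZVP//B3LYP-D3(BJ)/def2-SVP raises the barrier, counted from the separated molecules, by 6.2 kcal/mol; both barriers are in electronic energy in the gas phase.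

The medium is the last setting varied. At B3LYP-D3(BJ)/def2-SVP, in electronic energy, a conductor-like polarizable continuum model of toluene in place of the gas phase raises the barrier, counted from the separated molecules, by 1.8 kcal/mol, and at B3LYP-D3(BJ)/def2-SVP, in electronic energy, the SMD (solvation model based on density) continuum model of toluene in place of the gas phase raises the barrier, counted from the separated molecules, by 1.1 kcal/mol. Turning to the second solvent, at B3LYP-D3(BJ)/def2-SVP, in electronic energy, a conductor-like polarizable continuum model of acetonitrile in place of the gas phase raises the barrier, counted from the separated molecules, by 3.3 kcal/mol, and at B3LYP-D3(BJ)/def2-SVP, in electronic energy, the SMD (solvation model based on density) continuum model of acetonitrile in place of the gas phase raises the barrier, counted from the separated molecules, by 2.6 kcal/mol.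

What remains is where the step leads. The path ends with a reaction energy of -45.7 kcal/mol at B3LYP-D3(BJ)/def2-SVP in the gas phase, in electronic energy, between the minima at the two ends of the path. The step also carries a reaction energy of -50.9 kcal/mol at ωB97M-V/def2-TZVP//B3LYP-D3(BJ)/def2-SVP in the gas phase, in electronic energy, between the minima at the two ends of the path. The calculation adds a reaction energy of -57.8 kcal/mol at ωB97M-V/def2-TZVP//B3LYP-D3(BJ)/def2-SVP in the gas phase, in electronic energy, between the separate, relaxed molecules of the two sides. The blind forecast of -38.0 kcal/mol for the reaction energy in electronic energy between the separate, relaxed molecules of the two sides at ωB97M-V/def2-TZVP//B3LYP-D3(BJ)/def2-SVP in the gas phase came out 19.8 kcal/mol too high.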